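The question is how high the barrier is for `O=[N+:3]([O-])[C:1]1([C:2](=[O:5])[O-:7])CC(Br)(Br)C1>>[O:5]=[C:2]=[O:7].[O-][N+:3]([O-])=[C:1]1CC(Br)(Br)C1`, how long the breaking bond becomes, and where the transition state stands on the path.

The forecaster's first thought on seeing the structures was that the nitro group on C1 should be the key. The step drawn here, read from left to right, is a loss of carbon dioxide from a nitroacetate anion. The reactant is built on a four-membered carbon ring. Two methylene groups link C1 to the ring carbon that bears the two bromines. C1 also carries N3 of the nitro group and C2 of the carboxylate, whose oxygens are O5 and O7. The negative formal charge of the carboxylate is drawn on O7. On the right of the arrow, C2, O5 and O7 have left as carbon dioxide. C2-C1 breaks, O7-C2 becomes a double bond, and C1-N3 rises to a double bond, with two negatively charged oxygens drawn on N3.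

The forecaster reasoned that the electron pair of the breaking bond would stay on C1 and spread onto the nitro group. It thought that so strong an acceptor would keep the cost of the cleavage down. The two bromines should add a further increment of stabilization through the ring. The forecaster assumed a small opposing cost from making C1 trigonal within the ring. The forecaster expected the polar continuum to solvate the diffuse nitronate less well than the localized carboxylate, and that should add slightly to the cost. The forecaster judged that this balance would fix the height of the barrier. The forecaster pictured a transition state in which C2-C1 would be stretched beyond a normal single bond and C1 would be flattening. It reasoned that the carboxylate would be bending but not yet linear and that the fragments would still be unseparated, so the transition state should be central.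

Now to the calculation, starting with the height of the barrier. The setting, unless another is named: electronic energy, ωB97M-V/def2-TZVP//B3LYP-D3(BJ)/ma-def2-SVP (with p functions on hydrogen), a conductor-like polarizable continuum model of water, with a barrier measured from the minimum at the reactant end of the path; the geometries were optimised in that medium too. The calculation gives a barrier of 16.9 kcal/mol in electronic energy above the minimum at the reactant end of the path at ωB97M-V/def2-TZVP//B3LYP-D3(BJ)/ma-def2-SVP (with p functions on hydrogen) in a conductor-like polarizable continuum model of water. The blind forecast of 22.0 kcal/mol for the barrier in electronic energy above the minimum at the reactant end of the path at ωB97M-V/def2-TZVP//B3LYP-D3(BJ)/ma-def2-SVP (with p functions on hydrogen) in a conductor-like polarizable continuum model of water turned out 5.1 kcal/mol too high. For the step as a whole there is a reaction energy that comes to 11.4 kcal/mol in electronic energy between the minima at the two ends of the path at ωB97M-V/def2-TZVP//B3LYP-D3(BJ)/ma-def2-SVP (with p functions on hydrogen) in a conductor-like polarizable continuum model of water.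

The next question concerns the breaking bond itself. The optimised structures have C2-C1 at 1.60 Å at the reactant end of the path and C2-C1 at 2.30 Å at the transition state. The forecast of 2.10 Å for C2-C1 turned out 0.20 Å too short.

To see how far the bonds have changed, bond orders and charges are needed. By bond order is meant the Wiberg bond order in the IAO basis, by charge the IAO charge, at B3LYP-D3(BJ)/ma-def2-SVP (with p functions on hydrogen). The saddle point carries a bond order of 0.20 for C2-C1 at the transition state and a bond order of 1.26 for C1-N3. Within the departing carbon dioxide unit stand a bond order of 1.81 for O7-C2 and a bond order of 1.81 for O5-C2. For the departing carbon, the calculation has 0.51 e on C2 at the reactant end of the path and 0.63 e on C2 at the transition state. The ring carbon carries 0.02 e on C1 at the reactant end of the path and -0.08 e on C1 at the transition state. C2-C1 has covered 76% of the way to its product bond order. Along the path the bonds change in one stage. On the position along the path, the blind forecast that the transition state would be central does not hold: the saddle point is late.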